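What could the forecaster see, and what could it not? It had the drawn reaction, `Fc1ccc([N:7]=[N+:6]=[N-:2])cc1.c1coc([C:9]#[CH:5])c1>>Fc1ccc(-[n:7]2[n:6][n:2][cH:5][c:9]2-c2ccco2)cc1`, with the bonds that change, and it had the level and the medium. It had no number from the calculation: no length, no energy, no bond order.

As drawn, from left to right, this step is a 1,3-dipolar cycloaddition of an azide to an alkyne. Partner A is `[N-:2]=[N+:6]=[N:7]c1ccc(F)cc1`, which bears N2, N6 and N7, and partner B is `[CH:5]#[C:9]c1ccco1`, which bears C5 and C9.

Read from the drawing, the chain N7, N6, N2 is attached through N7 to a fluorophenyl ring, and N2 is its free end. In partner B, C9 carries a furan ring and C5 carries a hydrogen. Two bonds form, N7-C9 and N2-C5. The drawn product holds a five-membered ring of three nitrogens and two carbons, with the fluorophenyl ring and the furan ring on neighbouring atoms.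

What does a reader of this drawing need to ask? Three things: how high the barrier is, how long the new contacts are at the saddle point, and where that point lies on the path.

The forecaster judged the alkyne to be a poor partner for the azide. It reasoned that both linear partners would have to bend a good deal to reach the transition structure. It expected the furan ring to narrow the orbital gap slightly and the contact between the furan and aryl rings to add a cost. The forecaster inferred a single value for the barrier from these points. On the lengths, the forecaster expected N2-C5 to be the shorter contact because it would join the free end of the azide to the terminal carbon of the alkyne. N7-C9 should be the longer contact because it would join two substituted atoms. The forecaster reasoned that both contacts would remain far from their final bond lengths. It also argued that the step should be strongly exothermic, and that the transition state would therefore lie early.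

Is there one saddle point between the two sides? The calculation finds a single imaginary frequency of 416i cm-1 there, and the path has a single stage.

How long are the contacts at that point? The optimised structure has N7-C9 measuring 2.33 Å at the transition state. As for this contact, the forecast of 2.30 Å for N7-C9 turned out 0.03 Å too short, which counts as a hit. The structure also has N2-C5 measuring 2.05 Å. The forecast of 2.15 Å for N2-C5 turned out 0.10 Å too long, which counts as a hit. What do these contacts become? They end as N7-C9 measuring 1.37 Å at the product end of the path and N2-C5 measuring 1.36 Å.

Lengths need a second measure beside them. The next quantity to ask for is the bond order, and by bond order is meant the Wiberg bond order in the IAO basis, by charge the IAO charge, at B3LYP-D3(BJ)/def2-SVP. The new contacts carry an N7-C9 bond order of 0.21 at the transition state and an N2-C5 bond order of 0.36. The azide chain and the alkyne unit show an N7-N6 bond order of 1.44, an N6-N2 bond order of 2.07 and a C9-C5 bond order of 2.45. What does that come to along the path? The two forming bonds have made 22% of their change in bond order on average. On the position of the saddle point, the blind forecast that the transition state would be early holds: the transition state is early.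

That leaves the energies, and a convention has to come first: what follows is electronic energy at ωB97M-V/def2-TZVP on geometries from B3LYP-D3(BJ)/def2-SVP in the gas phase, with each barrier counted from the separated molecules, wherever nothing else is named. Between the two ends of the step the calculation places a reaction energy of -71.8 kcal/mol between the separate, relaxed molecules of the two sides, in electronic energy at ωB97M-V/def2-TZVP//B3LYP-D3(BJ)/def2-SVP in the gas phase.

How is the barrier built up from the two partners? Split between them, the 19.3 kcal/mol of electronic energy to distort partner A, the 7.6 kcal/mol of electronic energy to distort partner B and the electronic interaction energy of -14.5 kcal/mol between them add up to the barrier of 12.4 kcal/mol in electronic energy above the separated molecules at B3LYP-D3(BJ)/def2-SVP in the gas phase.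

And how high is the barrier when the energy is taken at several levels? On the geometries optimised at B3LYP-D3(BJ)/def2-SVP, the saddle point's and those of the minima on both sides, the barrier in electronic energy above the separated molecules in the gas phase comes to 12.4 kcal/mol at B3LYP-D3(BJ)/def2-SVP, 18.1 kcal/mol at B3LYP/6-31G(d), 21.8 kcal/mol at M06-2X/def2-TZVP, 12.5 kcal/mol at PBE0-D3(BJ)/def2-SVP and 18.8 kcal/mol at ωB97M-V/def2-TZVP. The blind forecast of 25.0 kcal/mol for the barrier in electronic energy above the separated molecules at ωB97M-V/def2-TZVP//B3LYP-D3(BJ)/def2-SVP in the gas phase turned out 6.2 kcal/mol too high.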